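`N#CC[N:6]=[N+:4]=[N-:2].COC[C:8]#[C:5]C`

Five atoms form the ring in which the bonds change: N6, N4 and N2 of the azide `N#CC[N:6]=[N+:4]=[N-:2]`, and C5 and C8 of the alkyne `COC[C:8]#[C:5]C`.

As drawn, from left to right, this step is a 1,3-dipolar cycloaddition of an azide to an alkyne.

What can be read from the drawings alone? In the azide, N6 carries the methylene group that holds the cyano group, N4 stands in the middle of the chain, and N2 is the open end. In the alkyne, C8 carries the methoxymethyl group and C5 carries the methyl group. The product `COC[c:8]1[n:2][n:4][n:6](CC#N)[c:5]1C` shows which ends meet: two bonds form, N6-C5 and N2-C8. The three nitrogens and the two carbons are then closed into one ring, with the methylene group and its cyano group on N6, the methyl group on C5 and the methoxymethyl group on C8.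

A careful reader also wants the bonds that stay in place. The bond orders are of Wiberg's kind, in the IAO basis. In those terms, N6-N4, N4-N2 and C5-C8 each come out of the step with a reduced order.

A drawing settles connectivity and nothing else. So what has to be known? How high is the highest point of the path? Where on the path does it lie? Do the two new bonds change together or one after the other, and does the change come in one stage or in several?

Any height needs a stated convention: the level is B3LYP-D3(BJ)/def2-SVP in the gas phase and the energies are given in electronic energy, unless something else is named; a barrier is counted from the complex of the two partners.

A sceptic starts with the positions of the atoms. Which distances separate N6 from C5 and N2 from C8 near the start of the stretch in which the bonds change?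

4% into the stretch of the path in which the bonds change, the electronic energy at B3LYP-D3(BJ)/def2-SVP in the gas phase stands at 13.6 kcal/mol above the complex of the two partners; N6-C5 is 2.51 Å long (bond order 0.07), N2-C8 is 2.46 Å long (0.08).

Now the highest point of the path. Where does it stand?

The transition state lies at 28% of the stretch of the path in which the bonds change.

And how high is it? The calculation gives an 18.2 kcal/mol barrier in electronic energy above the complex of the two partners at B3LYP-D3(BJ)/def2-SVP in the gas phase. Beside it stands a 22.5 kcal/mol barrier in electronic energy above the complex of the two partners at ωB97M-V/def2-TZVP//B3LYP-D3(BJ)/def2-SVP in the gas phase.

How far have the bond changes come at that saddle point?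

Judged by how far the bond changes have come, the transition state is early.

Are the two new bonds matched there, or has one of them moved further?

N2-C8 and N6-C5 are about equally far along at the transition state.

And is there any stopping place along the way?

Along the path the bonds change in one stage.

The far side of the saddle point still has to be inspected. What do the same two distances, their bond orders and the energy show further along?

48% into the stretch of the path in which the bonds change, the electronic energy at B3LYP-D3(BJ)/def2-SVP in the gas phase stands at 11.8 kcal/mol above the complex of the two partners; N6-C5 is 2.06 Å long (bond order 0.48), N2-C8 is 1.87 Å long (0.62).

Mind that the point at 48% of that stretch is not the path's end: its energy stands 82.2 kcal/mol above the minimum at the product end of the path. The step has a -70.4 kcal/mol reaction energy in electronic energy between the minima at the two ends of the path at B3LYP-D3(BJ)/def2-SVP in the gas phase.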